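In `C1CO[B:1]([CH2:3][CH:5]=[CH2:8])O1.CCC[CH:9]=[O:6]>>CCC[C@@H:9]([CH2:8][CH:5]=[CH2:3])[O:6][B:1]1OCCO1`, the bonds to be made are C8-C9 and B1-O6, and the bond to be broken is C3-B1. As drawn, from left to right, this step is an allylboration of an aldehyde. On the left stand two molecules. One is the ethylene glycol ester of allylboronic acid: B1 sits in a five-membered ring with two oxygens and two carbons, and its third bond goes to the methylene carbon C3. C3 is joined to C5, and C5 carries a double bond to the methylene end C8. The other molecule is butanal, whose carbonyl carbon C9 carries a hydrogen and a propyl chain and is double-bonded to O6. On the right stands one molecule, a borate ester. C9 has four different groups there: its hydrogen, the propyl chain, O6 and C8, and this stereocentre is drawn with one configuration. B1 has three oxygens around it and no carbon. C8-C5 drops to a single bond, C5-C3 rises to a double bond, and O6-C9 drops to a single bond. The terminal methylene of the product is C3, the carbon that held boron on the left. The geometries come from B3LYP-D3(BJ)/def2-SVP and stay the same at both levels; all energies are electronic energies in the gas phase; by reaction energy is meant the difference between the separate, relaxed molecules of the two sides. This step's reaction energy is -43.4 kcal/mol at B3LYP-D3(BJ)/def2-SVP and -41.7 kcal/mol at ωB97M-V/def2-TZVP, a shift of +1.7 kcal/mol. Within the class, over 98 counted steps, the shift has a median of +2.0 kcal/mol, eight of ten from +0.6 kcal/mol to +2.9 kcal/mol; among those counted, this step lies inside that span. For a further step of this class, the reaction energy at ωB97M-V/def2-TZVP is estimated as the one at B3LYP-D3(BJ)/def2-SVP plus 2.0 kcal/mol, with a margin of 1.4 kcal/mol, that span's farthest reach from its median; what the margin covers is the shift's spread among the counted steps, not the error of either level. On this step: -43.4 kcal/mol plus 2.0 kcal/mol gives -41.4 kcal/mol, where ωB97M-V/def2-TZVP gives -41.7 kcal/mol; the difference, 0.3 kcal/mol, is inside the margin.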